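Look at what you are given: `O=C(C(F)(F)F)[C:1]#[N+:8][S-:6].c1csc([CH:9]=[O:2])c1>>O=C(C(F)(F)F)[C:1]1=[N:8][S:6][C@@H:9](c2cccs2)[O:2]1`. Partner A is `O=C([C:1]#[N+:8][S-:6])C(F)(F)F`, which bears C1, S6 and N8, and partner B is `[O:2]=[CH:9]c1cccs1`, which bears O2 and C9. In partner A, C1 carries a carbonyl group, and that carbonyl carries a trifluoromethyl group; C1 is triply bonded to N8, which has the formal plus charge, and S6 at the end of the chain has the formal minus charge. In partner B, C9 is an aldehyde carbon, double-bonded to O2 and carrying a hydrogen and a thiophene ring.

The step drawn here, read from left to right, is a 1,3-dipolar cycloaddition of a nitrile sulfide to a carbonyl group.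

Now read off the changes. C1-O2 and S6-C9 are the two new bonds, and the product as drawn holds a new five-membered ring. O2-C9 drops to a single bond, and C1-N8, drawn triple on the left, is drawn double on the right.

What is open for you? Do the two new bonds arise in a single passage, and how far has each come at the saddle point? The path runs in one stage. The optimised saddle point, with a single imaginary frequency of 358i cm-1, has lengths of 1.87 Å for C1-O2 and 2.77 Å for S6-C9 at the transition state.

How far have the bonds changed there? Keep in mind that the charges are IAO charges and the bond orders are of Wiberg's kind, in the IAO basis, at B3LYP-D3(BJ)/def2-SVP. The calculation has a bond order of 0.37 for C1-O2 at the transition state and a bond order of 0.24 for S6-C9. The two old bonds stand at a bond order of 2.06 for C1-N8 and a bond order of 1.49 for O2-C9. The two forming bonds have made 32% of their change in bond order on average. Where does that place it on the path? The transition state is early.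

Which partner gives electrons? Look at the frontier orbitals: the gap from the HOMO of partner A to the LUMO of partner B at B3LYP-D3(BJ)/def2-SVP, 5.1 eV, is larger than the gap from the HOMO of partner B to the LUMO of partner A at B3LYP-D3(BJ)/def2-SVP, 3.4 eV. The two partners carry a net charge of -0.02 e on partner A at the transition state and a net charge of 0.02 e on partner B at the transition state.

What does it cost to bend each partner into shape? Before you read any energy, note that unless something else is named, an energy here is an electronic energy at ωB97M-V/def2-TZVP on geometries from B3LYP-D3(BJ)/def2-SVP in the gas phase, and a barrier is counted from the separated molecules. For the bending itself, the electronic distortion energy of partner B at B3LYP-D3(BJ)/def2-SVP in the gas phase, 3.9 kcal/mol, is smaller than that of partner A, 18.2 kcal/mol. Against that cost stands an electronic interaction energy of -20.4 kcal/mol between the two distorted partners at the transition state at B3LYP-D3(BJ)/def2-SVP in the gas phase.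

So how high is the barrier? You arrive at a barrier in electronic energy above the separated molecules at ωB97M-V/def2-TZVP//B3LYP-D3(BJ)/def2-SVP in the gas phase that comes to 6.4 kcal/mol. And where does the step end? The calculation closes it with a reaction energy of -38.7 kcal/mol in electronic energy between the separate, relaxed molecules of the two sides at ωB97M-V/def2-TZVP//B3LYP-D3(BJ)/def2-SVP in the gas phase.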